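`CC(=O)[N-:6]/[N+:2](C)=[N:9]/C(F)F.C[C:5]#[CH:3]`

Which bonds have to be made and which have to lose bond order, with N9-C5 and N6-C3 as the new ones, when the two molecules of `CC(=O)[N-:6]/[N+:2](C)=[N:9]/C(F)F.C[C:5]#[CH:3]>>CC(=O)[N:6]1[N:2](C)[N:9](C(F)F)[C:5](C)=[CH:3]1` combine? The step drawn here, read from left to right, is a 1,3-dipolar cycloaddition of an azimine to an alkyne.

Two bonds form, N9-C5 and N6-C3, and each joins one end of a chain of three nitrogen atoms to one end of an alkyne. The azimine `CC(=O)[N-:6]/[N+:2](C)=[N:9]/C(F)F` is an open chain with N2 in the middle, and it is neutral overall. N6, at one end, carries the acetyl group through the carbonyl carbon and bears the formal negative charge. N2 carries a methyl group and bears the formal positive charge. N9, at the other end, carries the difluoromethyl group, a carbon with two fluorine atoms and one hydrogen. N2 and N9 share a double bond, and N6-N2 is drawn as a single bond on both sides of the arrow.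

The alkyne `[CH:3]#[C:5]C` holds the triple bond C5-C3. C5 is the internal carbon and bears a methyl group, while C3 is the terminal carbon and bears one hydrogen. The pairing is fixed by the labels: N9, the end with the difluoromethyl group, bonds to C5, the carbon with the methyl group, and N6, the end with the acetyl group, bonds to C3, the carbon with the hydrogen. N9-N2 drops to a single bond, and C5-C3 becomes a double bond.

The product `CC(=O)[N:6]1[CH:3]=[C:5](C)[N:9](C(F)F)[N:2]1C` has a new five-membered ring of N6, N2, N9, C5 and C3. N6 keeps the acetyl group, N2 and C5 their methyl groups, N9 the difluoromethyl group and C3 its hydrogen. Each nitrogen now has three single bonds, and neither N6 nor N2 bears a formal charge.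

In this class two molecules meet at the saddle point; level, geometries and harmonic frequencies: B3LYP-D3(BJ)/def2-SVP, gas phase; both barriers count from the separated molecules. The energy that vibrations keep at absolute zero, the zero-point energy, differs between starting point and saddle point: that difference is added. This reaction's barrier: 8.1 kcal/mol in electronic energy, 9.5 kcal/mol with zero-point energy; the correction is +1.4 kcal/mol. 338 reactions of the class are counted: their median correction is +1.0 kcal/mol, and four of five run from +0.7 kcal/mol to +1.3 kcal/mol. Among these reactions a correction of +1.0 kcal/mol brought the electronic barrier to the one with zero-point energy, within a margin of 0.3 kcal/mol, in at least four cases in five. This reaction's own sum, 9.1 kcal/mol, misses the computed 9.5 kcal/mol by 0.4 kcal/mol: outside the margin. With the geometries unchanged, a better level, ωB97M-V/def2-TZVP, gives this step an electronic barrier of 15.1 kcal/mol.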